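`[CH:5]#[N+:6][NH-:9].c1coc([C:1]#[N:3])n1`

Two bonds have to be made, C5-N3 and N9-C1, and the triple bonds C5-N6 and N3-C1 have to give way to ring bonds: `[CH:5]#[N+:6][NH-:9].c1coc([C:1]#[N:3])n1>>c1coc(-[c:1]2[nH:9][n:6][cH:5][n:3]2)n1`. As drawn, from left to right, this step is a 1,3-dipolar cycloaddition of a nitrile imine to a nitrile. One molecule, `[CH:5]#[N+:6][NH-:9]`, is a chain of three heavy atoms. C5 carries one hydrogen and a triple bond to N6, which bears the formal positive charge; N6 is singly bonded to N9, which carries one hydrogen and the formal negative charge. The other molecule, `[N:3]#[C:1]c1ncco1`, is an oxazole with a cyano group on the ring carbon between oxygen and nitrogen. C1 is the cyano carbon, attached to that ring and triple-bonded to N3. New in the product, `[cH:5]1[n:6][nH:9][c:1](-c2ncco2)[n:3]1`, is a five-membered triazole ring built from all five reacting atoms, with the formal charges gone. C1 bears the oxazole, N9 and C5 a hydrogen each, and N3 and N6 stand as bare ring nitrogens. The geometries come from B3LYP-D3(BJ)/def2-SVP; the barriers, electronic energies in the gas phase, count from the separated molecules. At B3LYP-D3(BJ)/def2-SVP this step's barrier is 4.2 kcal/mol, at ωB97M-V/def2-TZVP 6.7 kcal/mol: a move by +2.5 kcal/mol. Over 39 steps of the class, computed alike, that change has a median of +3.8 kcal/mol; its middle eight tenths run from +2.6 kcal/mol to +4.9 kcal/mol: this step lies under the lower end of that span. For a next step of this class computed alike, add the class's median to its barrier at B3LYP-D3(BJ)/def2-SVP and allow 1.2 kcal/mol either way for the barrier at ωB97M-V/def2-TZVP: of the steps counted, eight of ten or more bear that out. For this step the sum of 4.2 kcal/mol and the median is 8.0 kcal/mol; the barrier at ωB97M-V/def2-TZVP is 6.7 kcal/mol, 1.3 kcal/mol away, outside the allowance; without the median the distance is 2.5 kcal/mol. This step belongs to the 39 steps counted.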